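To get from left to right in `N#C[S@:2]([S:6][CH3:1])=[O:9]>>[CH2:1]=[S:6].N#C[S:2][OH:9]`, H1-O9 forms, H1-C1 breaks and S6-S2 breaks. The step drawn here, read from left to right, is a syn elimination of a thiosulfinate over five centres, giving a thiocarbonyl compound and a sulfenic acid. The reactant `[CH3:1][S:6][S@:2](=[O:9])C#N` has a methyl group on S6, made up of C1, H1 and two further hydrogens. S6 is bonded to S2, a stereocentre as drawn, which also bears the cyano group and O9, drawn with a double bond to S2. H1 passes from C1 to O9. C1-S6 rises to a double bond. S2-O9 drops to a single bond. At the saddle point the reacting atoms C1, S6, S2, O9 and H1 form a ring of five atoms. One product, `[CH2:1]=[S:6]`, has two hydrogens on C1. In the other, `N#C[S:2][OH:9]`, S2 bears the cyano group and O9 bears the former H1. The barriers told here are electronic energies, all at B3LYP-D3(BJ)/def2-SVP; the zero of every barrier is the reactant at its lowest located minimum; a solvent model enters by single points alone, on the geometries optimised in the gas phase. For this step the calculation gives a barrier of 15.8 kcal/mol in the gas phase and of 16.7 kcal/mol in a conductor-like polarizable continuum model of acetonitrile: a change of +0.9 kcal/mol. Taking the 89 counted steps of the class together, the barrier shifts by a median of +0.9 kcal/mol, in eight of ten steps by +0.1 kcal/mol to +1.5 kcal/mol; this step, itself counted, lies within that span. As for a further step of this class, the estimate of the barrier in the conductor-like model of acetonitrile is the value in the gas phase plus 0.9 kcal/mol; the margin that goes with the estimate is 0.8 kcal/mol, the farthest that the span runs from its median; no error of a continuum model is in that margin, only the spread of the shift; with 0.8 kcal/mol of margin on 0.9 kcal/mol, eight cases of ten share the sign of the shift, while its size runs from +0.1 kcal/mol to +1.5 kcal/mol. For the step at hand, 15.8 kcal/mol plus 0.9 kcal/mol gives 16.7 kcal/mol, the very value computed in the conductor-like model of acetonitrile, to the tenth; with nothing added the gap would be 0.9 kcal/mol. The def2-SVP basis is too small for the bonds of oxidised sulfur. This step's gas-phase barrier is better taken from ωB97M-V/def2-TZVP, which on the same geometries gives 28.7 kcal/mol.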